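Student: What happens, bond by bond, in `COC/[CH:1]=[CH:4]/[C:2](C)=[N+:9]=[N-:6]>>COC[C@H:1]1[CH:4]=[C:2](C)[N:9]=[N:6]1`?

Tutor: Start with the bonds. One bond forms, C1-N6, and it joins the carbon that carries the methoxymethyl group to the terminal nitrogen. No bond breaks as drawn. C1-C4 and C2-N9 each drop to a single bond, and C4-C2 rises to a double bond. N9-N6 is drawn double on both sides. The formal plus charge on N9 and the formal minus charge on N6 are gone in the product. The product has one ring of five atoms. Beside the reacting atoms, C1 bears the methoxymethyl group and C2 bears a methyl group.

The step drawn here, read from left to right, is a 1,5-electrocyclisation of a vinyldiazo compound to a 3H-pyrazole.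

That leaves several questions open. How far has C1-N6 come at the transition state? What has happened by then to the bonds of the chain? What charges do the two meeting atoms carry? How high is the climb, and where does the step end?

Take the bonds now. Here, by bond order is meant the Wiberg bond order in the IAO basis, by charge the IAO charge, at B3LYP-D3(BJ)/def2-SVP. The saddle point has C1-N6 at 2.23 Å at the transition state, and the path ends with C1-N6 at 1.47 Å at the product end of the path. The new bond shows a bond order of 0.42 for C1-N6 at the transition state, and C1-N6 has made 37% of its change in bond order. Along the chain and the diazo unit, the calculation finds a bond order of 1.41 for C1-C4, a bond order of 1.44 for C4-C2 and a bond order of 2.11 for N9-N6. As for the position on the path, this is an early transition state. Along the path the bonds change in one stage.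

Next, the two atoms that meet. For C1 the calculation has a charge of -0.19 e on C1 at the reactant end of the path and a charge of -0.20 e on C1 at the transition state. For N6 it has a charge of -0.13 e on N6 at the reactant end of the path and a charge of -0.10 e on N6 at the transition state.

Last comes the energy. For all of it, unless the sentence names something else, read every energy as electronic energy at ωB97M-V/def2-TZVP on geometries from B3LYP-D3(BJ)/def2-SVP in the gas phase and every barrier as measured from the reactant at its lowest located minimum. In the calculation, ring closure passes over a 25.0 kcal/mol barrier in electronic energy above the reactant at its lowest located minimum at ωB97M-V/def2-TZVP//B3LYP-D3(BJ)/def2-SVP in the gas phase. The computed step ends with a reaction energy of -16.5 kcal/mol in electronic energy between the reactant and the product, each at its lowest located minimum at ωB97M-V/def2-TZVP//B3LYP-D3(BJ)/def2-SVP in the gas phase.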